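`N#C[C@@H]1[C@@H](Cl)[C@H:3]2[CH:6]=[CH:2][C@@H:4]1[C:1](=O)[O:9]2>>O=[C:1]=[O:9].N#C[C@@H]1[C@@H](Cl)[CH:3]=[CH:6][CH:2]=[CH:4]1`

`N#C[C@H]1[C@H](C(F)(F)F)[C@@H:3]2[CH:6]=[CH:2][C@H:4]1[C:1](=O)[O:9]2>>O=[C:1]=[O:9].N#C[C@H]1[C@H](C(F)(F)F)[CH:3]=[CH:6][CH:2]=[CH:4]1`

Read from left to right, both reactions drawn here are of one class: each is a retro-Diels-Alder loss of carbon dioxide from the bicyclic adduct of a 2-pyrone and an alkene.

What stays the same in both the chloro member and the trifluoromethyl member is the cage. Two bridgehead carbons, C3 and C4, are joined by three bridges of two atoms each. One bridge is the carbon-carbon double bond between C2 and C6, with C6 bonded to C3 and C2 bonded to C4. The second is the cyclic ester: C3 carries the ring oxygen O9, O9 is bonded to the carbonyl carbon C1, and C1 is bonded to C4. The third is a pair of saturated ring carbons. One of them is bonded to C4 and carries a cyano group; the other is bonded to C3 and carries the group that differs.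

In both reactions two bonds break, C4-C1 and C3-O9, and no bond forms between atoms that were apart. The ester bridge comes off, and O9-C1 rises to a double bond. In the remaining ring, C4-C2 and C6-C3 each rise to a double bond, and C2-C6 drops to a single bond.

The one change is the substituent on the saturated carbon bonded to C3: a chlorine atom in the chloro member, a trifluoromethyl group in the trifluoromethyl member. That carbon keeps all its bonds and stands next to C3, a reacting atom. The products are carbon dioxide and a cyclohexadiene, a six-membered ring holding the cyano group and the changed group on its two saturated carbons.

The numbers compared are electronic energies at B3LYP-D3(BJ)/def2-SVP; the energies in both media rest on the geometries optimised in the gas phase; the zero of both barriers is the reactant at its lowest located minimum; gaps of 1.0 kcal/mol or less are left uncalled.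

The chloro member comes to a barrier of 32.5 kcal/mol in the gas phase, the trifluoromethyl member to one of 33.4 kcal/mol, a gap of 0.9 kcal/mol: too close to call.

The barriers in a conductor-like polarizable continuum model of acetonitrile are 30.4 kcal/mol for the chloro member and 31.6 kcal/mol for the trifluoromethyl member; the chloro member's is the lower by 1.2 kcal/mol.

Going from the gas phase to the conductor-like model of acetonitrile, the barrier of the chloro member moves by -2.1 kcal/mol, that of the trifluoromethyl member by -1.8 kcal/mol; the trifluoromethyl member's barrier less the chloro member's makes a gap of +0.9 kcal/mol before the change and of +1.2 kcal/mol after, a move of 0.3 kcal/mol.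

Among 117 counted pairs that 118 reactions of the class form, 2.1 kcal/mol is the median size of a barrier's move and 0.3 kcal/mol that of a gap's; eight of ten gaps move by 0.5 kcal/mol or less; the order that is called in the gas phase, in 26 pairs, stands in the conductor-like model of acetonitrile in 23, is turned round in none and is too close to call in 3; this pair is one of those counted.

Should a further pair of this class come up, carry the gap over from the gas phase to the conductor-like model of acetonitrile unchanged and allow 0.5 kcal/mol, which covers eight cases of ten; a barrier by itself moves by 2.1 kcal/mol in the median, at least twice as far as a gap (0.3 kcal/mol); how true the continuum model is lies outside these numbers.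

This pair's gap moves by 0.3 kcal/mol, within the allowance of 0.5 kcal/mol; the order of the two is too close to call in the gas phase and called in the conductor-like model of acetonitrile, with the chloro member the lower.

How often such an estimate holds was counted on some computed cases of the class; for further cases it may hold less often.

On the same geometries the more reliable ωB97M-V/def2-TZVP gives gas-phase barriers of 39.8 kcal/mol for the chloro member and 40.0 kcal/mol for the trifluoromethyl member.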